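Two hydrogens must each move to a new oxygen: at the transition state, which of the two stands closer to its oxygen?

Here is the step as drawn: `CCS[C@](C)([N@@H+:8](C[C@@H](O)[C@@H](O)[C@H](O)CO)C1CCCCCCC1)[O-:1].c1cc[nH:6][c:4](=[O:9])c1>>CCS[C@](C)([N:8](C[C@@H](O)[C@@H](O)[C@H](O)CO)C1CCCCCCC1)[OH:1].c1cc[n:6][c:4]([OH:9])c1`. As drawn, the step is a proton relay through 2-pyridone that turns a zwitterionic tetrahedral adduct into the neutral one.

Read the left side with care. In the substrate, N8 bears a formal plus charge and carries H8, and O1 bears a formal minus charge. Both N8 and O1 are bonded to one carbon, which also carries a methyl group and an ethylthio group. N8 has two further groups: an eight-membered carbon ring and a chain of five carbons with four hydroxyl groups. In the pyridone, H6 sits on the ring nitrogen N6, and C4, the ring carbon next to N6, carries O9 as a carbonyl oxygen.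

Now the right side. O1 has become a hydroxyl oxygen, N8 is a neutral amine nitrogen, and the ring has a hydroxyl group on C4 and a bare N6. Which bonds have changed? Two bonds break, N8-H8 and N6-H6. Two bonds form, O1-H6 and H8-O9. O9-C4 drops to a single bond. Each molecule gives up one hydrogen and takes up another.

That leaves you with open questions. How long are these four bonds at the transition state? How much bonding does each one have there? And how high does the barrier lie?

Take the reactant side for reference: it shows an N8-H8 separation of 1.04 Å at the reactant end of the path and an N6-H6 distance of 1.05 Å in the path's first minimum. On the product side you find an O1-H6 distance of 1.00 Å in the path's last minimum and an H8-O9 distance of 1.00 Å at the path's product end.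

Now the saddle point. For the two new bonds, O1-H6 at the transition state, 1.04 Å, is shorter than H8-O9, 1.31 Å. For the two bonds that break, N6-H6 at the transition state, 1.56 Å, is longer than N8-H8, 1.21 Å.

What about the bonding itself? A note on the next numbers: GFN2-xTB provided the Wiberg bond orders. The two new bonds at the saddle point show a bond order of 0.69 for O1-H6 at the transition state and a bond order of 0.35 for H8-O9. The two breaking bonds show a bond order of 0.52 for N8-H8 and a bond order of 0.17 for N6-H6. And the carbonyl bond of the ring? The calculation shows a bond order of 1.29 for O9-C4.

Now for the energies. One word on the setting: counting starts at the reactant-side minimum, in gas-phase electronic energy, if nothing else is said; at the start of the path the molecules lie together as one complex. OrbMol v2 (a neural network potential) gave both geometries and energies.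

How high is the climb? This step has a 5.0 kcal/mol barrier. And where does the step finish? It closes with a reaction energy that comes to 0.0 kcal/mol from one end of the path to the other, the products lying together as one complex. The path was followed from a single initial conformer. The potential approximates ωB97M-V with def2-TZVPD. The energy of the saddle point was lowered by three tenths of a kcal/mol, to match DFT on similar steps.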